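The 3,5-difluorophenyl member: `C[S@@+:1]([CH2:9][CH:4]=[CH2:2])[CH-:7]c1cc(F)cc(F)c1>>C[S:1][C@@H:7](c1cc(F)cc(F)c1)[CH2:2][CH:4]=[CH2:9]`. The dimethylcarbamoyl member: `CN(C)C(=O)[CH-:7][S@+:1](C)[CH2:9][CH:4]=[CH2:2]>>CN(C)C(=O)[C@H:7]([CH2:2][CH:4]=[CH2:9])[S:1]C`. The pair shown is made of two reactions of a single class: each time, from left to right as drawn, a [2,3]-sigmatropic rearrangement of an allylic sulfonium or ammonium ylide.

Only change between the two structures: the group on C7, a 3,5-difluorophenyl ring in the 3,5-difluorophenyl member and a dimethylcarbamoyl group in the dimethylcarbamoyl member. Left-hand side, both members: a sulfonium ylide, formally positive at S1 and negative at C7. S1 carries a methyl group, C7 and the allyl chain through C9, with the double bond between C4 and C2 at the chain's end. Right-hand side: one neutral sulfide, with S1 bonded to its methyl group and C7. C7 is now a stereocentre bearing hydrogen, S1, the varied group and C2, and the chain ends in a terminal methylene at C9. New on the right: C2-C7. Gone: C9-S1. Within the chain, C4-C9 rises to a double bond and C2-C4 drops to a single bond. The varied group sits directly on C7 on both sides, so it is attached to an atom whose bonds change. In the 3,5-difluorophenyl member, the two fluorines stand further off, on the ring's meta carbons. In the dimethylcarbamoyl member, the carbonyl carbon is bonded to C7, with the nitrogen and its two methyl groups further off.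

The four numbers rest on the structures optimised at B3LYP-D3(BJ)/def2-SVP, on which the harmonic frequencies are computed at the same level; which member has the lower, that is the more negative, reaction energy is said only for differences above 1.0 kcal/mol; for both members the reaction energy is taken between the reactant and the product, each at its lowest located minimum, right-hand side less left-hand side; the four reaction energies are computed at B3LYP-D3(BJ)/def2-SVP for the gas phase; the conditions behind a free energy are an ideal gas at 1 atm for each molecule, and 298.15 K. In electronic energy the reaction energy of the 3,5-difluorophenyl member is -46.6 kcal/mol and that of the dimethylcarbamoyl member -39.0 kcal/mol, so that the 3,5-difluorophenyl member lies 7.6 kcal/mol lower. For the reaction energy in free energy the calculation returns -45.1 kcal/mol for the 3,5-difluorophenyl member and -37.6 kcal/mol for the dimethylcarbamoyl member; the two differ by 7.5 kcal/mol, with the 3,5-difluorophenyl member the lower. Run the dimethylcarbamoyl member's reaction forwards and the 3,5-difluorophenyl member's backwards, on paper: the energy of that exchange is the dimethylcarbamoyl member's reaction energy less the 3,5-difluorophenyl member's. The step from electronic energy to free energy changes the reaction energy of the 3,5-difluorophenyl member by +1.5 kcal/mol and that of the dimethylcarbamoyl member by +1.4 kcal/mol; with its sign, the difference is +7.6 kcal/mol before and +7.5 kcal/mol after the change, 0.1 kcal/mol apart. In this class, where 32 pairs of 41 reactions are counted, this change of the kind of energy shifts a reaction energy by 1.4 kcal/mol and the difference within a pair by 0.5 kcal/mol, median sizes; in eight pairs out of ten the difference changes by at most 0.8 kcal/mol; a lower member can be named in electronic energy in 12 pairs: in free energy the same member is lower in 10, the other in none, and the call is too close in 2; this pair is one of the pairs counted for the class. If a further pair from the class is to be judged, the difference in electronic energy is kept as the estimate in free energy, with 0.8 kcal/mol either way covering eight cases out of ten; the lower member stays the lower in 10 of 12 pairs that can be ranked; for a single reaction energy the median shift is 1.4 kcal/mol: at least twice a difference's 0.5 kcal/mol; the accuracy of the harmonic treatment is not what these counts test. This pair's own difference changes by 0.1 kcal/mol between the two settings, within the rule's 0.8 kcal/mol; and the 3,5-difluorophenyl member keeps the lower reaction energy from electronic energy to free energy.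

How often such an estimate holds was counted on some computed cases of the class; for further cases it may hold less often.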